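Let us put the step on the board: `C[N+:5]([CH-:7][C:9](F)=[CH2:6])=[CH2:8]>>C[N:5]1[CH:7]=[C:9](F)[CH2:6][CH2:8]1`. We start with what sits on the reacting atoms. C8 and C6 are both methylene ends, each carrying two hydrogens and nothing else. C8 is double-bonded to N5, and N5 carries the methyl group and the formal positive charge. C6 is double-bonded to C9, and C9 carries the fluorine. Between N5 and C9 stands C7, with one hydrogen and the formal negative charge.

As drawn, from left to right, this step is a 1,5-electrocyclisation of a C-vinyl azomethine ylide.

Now we read the bonds off the drawing. C8-C6 forms. N5-C8 drops to a single bond, C9-C6 drops to a single bond, and C7-C9 rises to a double bond. The product, `CN1C=C(F)CC1`, has a five-membered ring and carries no formal charges.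

That leaves us with some open questions. How close are the two methylene ends at the saddle point? How far has the new bond come there, and where do the bonds along the chain stand? For the answers we need a convention: bond orders are Wiberg bond orders in the IAO basis and charges are IAO charges, at B3LYP-D3(BJ)/def2-SVP.

The optimised saddle point has a C8-C6 distance of 2.42 Å at the transition state, and the finished bond has a C8-C6 distance of 1.54 Å at the product end of the path. C8-C6 has made 34% of its change in bond order at the transition state, with a bond order of 0.44 for C8-C6. Along the chain we find a bond order of 1.48 for C7-C9, a bond order of 1.31 for N5-C8 and a bond order of 1.40 for C9-C6.

Where between reactant and product does that place it? The saddle point is early, and along the path the bonds change in one stage.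

What happens to the charges on the two methylene ends on the way there? At one end the calculation has a charge of -0.33 e on C8 at the reactant end of the path beside a charge of -0.23 e on C8 at the transition state. At the other end the pair is a charge of -0.42 e on C6 at the reactant end of the path and a charge of -0.40 e on C6 at the transition state.

How high is the climb, and where does the step end? Here barriers are counted from the minimum at the reactant end of the path; unless something else is named they are given in free energy (low modes after Grimme, 1 M), in the gas phase, at ωB97M-V/def2-TZVP//B3LYP-D3(BJ)/def2-SVP. For this ring closure we have a barrier in free energy (low modes after Grimme, 1 M) above the minimum at the reactant end of the path at ωB97M-V/def2-TZVP//B3LYP-D3(BJ)/def2-SVP in the gas phase that comes to 12.4 kcal/mol. The step closes with a -34.8 kcal/mol reaction energy in free energy (low modes after Grimme, 1 M) between the minima at the two ends of the path at ωB97M-V/def2-TZVP//B3LYP-D3(BJ)/def2-SVP in the gas phase.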